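The forecaster in this case saw the drawn structures, the bonds that change, the level, the medium and the questions asked; it saw no number of the calculation. The reaction it had before it is `COC(=O)OC[C:7](COC(=O)OC)=[O+:5][O-:8].[OH2:1]>>COC(=O)OC[C:7](COC(=O)OC)([O:5][OH:8])[OH:1]`. As drawn, from left to right, this step is a gas-phase addition of the O-H bond of a single water or alcohol molecule across a carbonyl oxide. Partner A is `COC(=O)OC[C:7](COC(=O)OC)=[O+:5][O-:8]`, which bears O5, C7 and O8, and partner B is `[OH2:1]`, which bears O1 and H1.

The drawing can be read directly. In partner A, C7 is double-bonded to O5, which carries a formal positive charge, and O5 is bound to O8, which carries a formal negative charge. Each of the two arms on C7 is a methylene group bearing the oxygen of a carbonate ester. Three bonds are drawn as changing: C7-O1 forms, O8-H1 forms and O1-H1 breaks. C7-O5 drops to a single bond. In the product C7 carries O1, which keeps its other hydrogen, and O5, which leads on to O8 and H1. Anyone holding only this drawing has three things to estimate: the height of the barrier, the lengths of the changing bonds at the saddle point, and the place of that saddle point along the path.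

The forecaster reasoned that O1 would attack the electrophilic carbon C7 as H1 passed to the basic terminal oxygen O8. The forecaster thought that the two carbon substituents on C7 would donate electron density and raise the barrier. It reasoned that the carbonate oxygens would pull some density away from C7 and offset part of that effect. The forecaster inferred a single value for the barrier above the complex from this balance. The forecaster pictured C7-O1 as still long at the saddle point. It expected O1-H1 to be stretched, with H1 still closer to O1 than to O8. The forecaster judged that the transition state would be central, roughly midway along the path.

The calculation now takes over, and for the energies that come next, unless something else is named, an energy here is an electronic energy with zero-point energy at ωB97M-V/def2-TZVP on geometries from B3LYP-D3(BJ)/def2-SVP in the gas phase, and a barrier is counted from the complex of the two partners. The calculation gives a barrier in electronic energy with zero-point energy above the complex of the two partners at ωB97M-V/def2-TZVP//B3LYP-D3(BJ)/def2-SVP in the gas phase that comes to 9.2 kcal/mol. The blind forecast of 17.0 kcal/mol for the barrier in electronic energy with zero-point energy above the complex of the two partners at ωB97M-V/def2-TZVP//B3LYP-D3(BJ)/def2-SVP in the gas phase lies 7.8 kcal/mol over the calculated value. Over the whole step, the computed profile has a reaction energy of -32.8 kcal/mol in electronic energy with zero-point energy between the minima at the two ends of the path at ωB97M-V/def2-TZVP//B3LYP-D3(BJ)/def2-SVP in the gas phase.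

Reaching the geometry of the saddle point has a cost in each molecule: the electronic distortion energy of partner B at B3LYP-D3(BJ)/def2-SVP in the gas phase, 5.3 kcal/mol, is smaller than that of partner A, 20.0 kcal/mol. Against that stands an electronic interaction energy of -31.9 kcal/mol between the two distorted partners at the transition state at B3LYP-D3(BJ)/def2-SVP in the gas phase. The frontier orbitals of the separate molecules offer two pairings, and the gap from the HOMO of partner B to the LUMO of partner A at B3LYP-D3(BJ)/def2-SVP, 5.7 eV, is smaller than the gap from the HOMO of partner A to the LUMO of partner B at B3LYP-D3(BJ)/def2-SVP, 7.8 eV.

The geometry comes next. The new carbon-oxygen bond ends as C7-O1 at 1.39 Å at the product end of the path, and the optimised saddle point has C7-O1 at 1.97 Å at the transition state. The forecast of 1.95 Å for C7-O1 is 0.02 Å shorter than the calculated value and counts as a hit. The bond that breaks starts from O1-H1 at 0.98 Å at the reactant end of the path and stands at O1-H1 at 1.06 Å at the transition state. The forecast of 1.15 Å for O1-H1 is 0.09 Å longer than the calculated value and counts as a hit. The remaining bond of the drawing ends as O8-H1 at 0.98 Å at the product end of the path, and the saddle point has O8-H1 at 1.51 Å at the transition state.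

The motion across the saddle point belongs to a single imaginary frequency of 398i cm-1. Within that mode, O8-H1 makes up 61% of the stretching of the three forming and breaking bonds in the imaginary mode, while C7-O1 makes up 27% of the stretching of the three forming and breaking bonds in the imaginary mode and O1-H1 makes up 12% of the stretching of the three forming and breaking bonds in the imaginary mode. Along the whole route, the path runs in one stage.

For what remains, the bond orders are of Wiberg's kind, in the IAO basis and the charges are IAO charges, at B3LYP-D3(BJ)/def2-SVP. Electrons have moved between the molecules at the saddle point: partner A has taken up 0.10 e of charge at the transition state, and partner B has given up 0.10 e of charge at the transition state. The optimised structure has a C7-O1 bond order of 0.37 at the transition state, an O8-H1 bond order of 0.25 and an O1-H1 bond order of 0.63. The bond drawn double in partner A comes with a C7-O5 bond order of 1.35. Measured against the two ends of the path, C7-O1 has covered 36% of the way to its product bond order, O8-H1 has covered 23% of the way to its product bond order, and O1-H1 has covered 22% of the way to its product bond order. Along the path O8-H1 and O1-H1 change together, and O8-H1 and O1-H1 are about equally far along at the transition state. On average the three forming and breaking bonds stand at 27% of their change in bond order at the transition state, and the calculation assigns the structure a synchronicity of 0.83 at the transition state. The blind forecast that the transition state would be central does not hold: the saddle point is early.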